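The forecaster could see the structures of both molecules and the bonds that change. It could see no number of the calculation.

The step as drawn is `COC(=O)[C:4](C)=[N+:5]=[N-:6].CCC[C:7]#[C:1]C>>CCC[C:7]1=[C:1](C)[C@:4](C)(C(=O)OC)[N:5]=[N:6]1`.

As drawn, from left to right, this step is a 1,3-dipolar cycloaddition of a diazo compound to an alkyne.

Here partner A is `COC(=O)[C:4](C)=[N+:5]=[N-:6]`, which bears C4, N5 and N6, and partner B is `C[C:1]#[C:7]CCC`, which bears C1 and C7.

What can be read off the drawing? C4 carries a methyl group and the ester group, and it is joined to N5, which is joined to N6. The alkyne carbon C1 carries a methyl group, and C7 carries a propyl chain. Two bonds form, C4-C1 and N6-C7, so a five-membered ring closes. In that ring C4-N5 drops to a single bond, and C1-C7 drops from a triple to a double bond.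

How high should the barrier be? From the structures, the ester group on C4 should withdraw electron density from the diazo unit. The forecaster reasoned that this would dull the nucleophilic carbon C4 and raise the barrier. The alkyne, with only alkyl groups on it, would be an ordinary partner, neither activated nor a strong acceptor. The methyl group on C4 and the substituents at both alkyne carbons would add a further cost. The forecaster judged that these costs would come to one definite figure for the barrier above the complex of the two partners.

How long should the forming bonds be at the transition state? The forecaster reasoned that C4 would have the larger orbital coefficient and be the better nucleophile. It expected N6-C7 to stand at a longer distance than C4-C1, and it guessed a length for each.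

What should the transition state look like as a whole? The forecaster reasoned that both forming bonds would be far from their final lengths while the alkyne and diazo units would have shifted noticeably. It concluded that the transition state would be central.

The calculation starts from the geometry of the saddle point. Along this path, with the ester carbonyl group s-trans to the reacting C4-N5 double bond, the reacting atoms form a ring of five atoms. The optimised structure has C4-C1 at 2.31 Å at the transition state.

The forecast of 2.25 Å for C4-C1 turned out 0.06 Å too short, which counts as a hit.

The other forming bond stands with N6-C7 at 2.19 Å.

The forecast of 2.45 Å for N6-C7 turned out 0.26 Å too long.

At the close of the path the ring has C4-C1 at 1.52 Å at the product end of the path and N6-C7 at 1.44 Å.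

What motion carries the molecules across? This saddle point has a single imaginary frequency of 441i cm-1. Of the stretching of the two forming bonds in the imaginary mode, C4-C1 makes up 56%, and of the stretching of the two forming bonds in the imaginary mode, N6-C7 makes up 44%.

Bond orders come next, and the charges are IAO charges and the bond orders are of Wiberg's kind, in the IAO basis, at B3LYP-D3(BJ)/def2-SVP. For the two new bonds, the bond order of C4-C1 at the transition state, 0.27, and that of N6-C7, 0.30, are about the same. Within the two partners the saddle point has a C4-N5 bond order of 1.23 at the transition state, a C1-C7 bond order of 2.45 and an N5-N6 bond order of 2.28.

How far has each new bond come? C4-C1 has made 28% of its change in bond order, and N6-C7 has made 28% of its change in bond order. Put as one figure, on average the two forming bonds stand at 28% of their change in bond order. The structure has a synchronicity of 1.00 at the transition state, and N6-C7 and C4-C1 are about equally far along at the transition state. Along the whole route, along the path C4-C1 and N6-C7 change together, and the path has a single stage.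

The blind forecast that the transition state would be central does not hold: the saddle point is early.

What happens to the charges on the reacting atoms? On the carbon of the diazo unit the path opens with -0.11 e on C4 at the reactant end of the path, and the saddle point has -0.02 e on C4 at the transition state. The terminal nitrogen has -0.10 e on N6 at the reactant end of the path, and then -0.07 e on N6 at the transition state. The alkyne carbon joined to the methyl group has -0.06 e on C1 at the reactant end of the path, and then -0.07 e on C1 at the transition state. The alkyne carbon joined to the propyl chain has -0.08 e on C7 at the reactant end of the path, and then -0.07 e on C7 at the transition state.

That leaves the energies, and unless the sentence names something else, read every energy as electronic energy at ωB97M-V/def2-TZVP on geometries from B3LYP-D3(BJ)/def2-SVP in the gas phase and every barrier as measured from the complex of the two partners. The two ends of the step stand apart by a reaction energy of -41.3 kcal/mol at ωB97M-V/def2-TZVP//B3LYP-D3(BJ)/def2-SVP in the gas phase, in electronic energy, between the minima at the two ends of the path.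

What does it cost to bring the partners into the shape of the saddle point? The electronic distortion energy of partner A at B3LYP-D3(BJ)/def2-SVP in the gas phase, 21.2 kcal/mol, is larger than that of partner B, 12.6 kcal/mol. The 21.2 kcal/mol of electronic energy to distort partner A, the 12.6 kcal/mol of electronic energy to distort partner B and the electronic interaction energy of -18.2 kcal/mol between them add up to the barrier of 15.6 kcal/mol in electronic energy above the separated molecules at B3LYP-D3(BJ)/def2-SVP in the gas phase.

The last number of the step is a barrier of 25.8 kcal/mol at ωB97M-V/def2-TZVP//B3LYP-D3(BJ)/def2-SVP in the gas phase, in electronic energy, above the complex of the two partners.

The blind forecast of 21.0 kcal/mol for the barrier in electronic energy above the complex of the two partners at ωB97M-V/def2-TZVP//B3LYP-D3(BJ)/def2-SVP in the gas phase turned out 4.8 kcal/mol too low.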